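Let me begin with what the forecaster could see. It had the drawn structures, the bonds that change, the level and the medium. It had no energy, no length, no bond order from the calculation.

I start from the reactant, `CC(C)[C@H](N)C=O`. With labels it reads `C[CH:4](C)[C@H:2](N)[CH:1]=O`. C1 is the aldehyde carbon. C2 carries the amino group. C4 carries two methyl groups and H4. The products are `C[C:4](C)=[CH:2]N` and `[CH2:1]=O`. I read off the changes. C4-H4 breaks. C2-C1 breaks. C1-H4 forms. C2-C4 rises to a double bond. The reacting atoms C1, C2, C4 and H4 close a ring of four atoms at the transition state.

Now the forecast. The forecaster reasoned that a hydrogen moving to carbon and not to the carbonyl oxygen leaves only a small cycle with poor overlap, so the barrier should be high. It thought that the moving hydrogen would have hydride character, so that positive charge would develop at C4 and C2. The methyl groups on C4 and the amino group on C2 were expected to steady that charge. The forecaster judged that this help would pull the barrier down only in part. It expected C2-C1 to be stretched considerably, because C1 should have to swing out to reach H4. It expected C4-H4 to be stretched but not broken, with the hydrogen roughly midway between the two carbons. Breaking and forming should then be about equally advanced, and the forecaster concluded that the transition state would be central.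

On to the calculation. I take the geometry before anything else. I begin with the hydrogen's old bond, and the optimised structures have C4-H4 at 1.11 Å at the reactant end of the path and C4-H4 at 1.75 Å at the transition state. The forecast of 1.45 Å for C4-H4 was 0.30 Å too short. Next the carbon-carbon bond to the aldehyde carbon, which stands as C2-C1 at 1.52 Å at the reactant end of the path and C2-C1 at 1.66 Å at the transition state. For this bond, the forecast of 2.15 Å for C2-C1 was 0.49 Å too long. The new bond to hydrogen appears as C1-H4 at 1.23 Å, against C1-H4 at 1.12 Å at the product end of the path.

Which motion carries the system over the top? The saddle point has a single imaginary frequency of 942i cm-1, and C4-H4 makes up 78% of the stretching of the three forming and breaking bonds in the imaginary mode.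

Now the energy. A convention is needed here: what follows is electronic energy at M06-2X/def2-TZVP on geometries from B3LYP-D3(BJ)/def2-SVP in the gas phase wherever nothing else is named, with each barrier counted from the minimum at the reactant end of the path. The climb comes out as a barrier in electronic energy above the minimum at the reactant end of the path at M06-2X/def2-TZVP//B3LYP-D3(BJ)/def2-SVP in the gas phase that comes to 68.2 kcal/mol. The blind forecast of 72.0 kcal/mol for the barrier in electronic energy above the minimum at the reactant end of the path at M06-2X/def2-TZVP//B3LYP-D3(BJ)/def2-SVP in the gas phase was 3.8 kcal/mol too high. The two ends of the path are separated by a reaction energy in electronic energy between the minima at the two ends of the path at M06-2X/def2-TZVP//B3LYP-D3(BJ)/def2-SVP in the gas phase that comes to 19.6 kcal/mol.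

How far has each bond come at the top? One note on terms: the charges are IAO charges and the bond orders are of Wiberg's kind, in the IAO basis, at B3LYP-D3(BJ)/def2-SVP. Bond by bond, C4-H4 stands at 80% of its change in bond order at the transition state, and C1-H4 stands at 74% of its change in bond order. Then the carbon-carbon bond: C2-C1 stands at 24% of its change in bond order. The forecaster expected breaking and forming to be about equally advanced, but the breaking of C2-C1 lags behind the forming of C1-H4. On average the three forming and breaking bonds stand at 59% of their change in bond order. As to where that places the saddle point, the blind forecast that the transition state would be central holds: this is a central transition state.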